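`C/[CH:2]=[CH:7]/[CH2:1][CH2:8]/[CH:3]=[CH:6]/C(N)=O>>C[C@@H:2]([CH:7]=[CH2:1])[C@@H:6](C(N)=O)[CH:3]=[CH2:8]`

`CC(=O)N/[CH:6]=[CH:3]/[CH2:8][CH2:1]/[CH:7]=[CH:2]/C>>CC(=O)N[C@@H:6]([C@H:2](C)[CH:7]=[CH2:1])[CH:3]=[CH2:8]`

As drawn, from left to right, either reaction is a Cope rearrangement.

The carbamoyl member and the acetamido member share the same reacting skeleton: a methyl group on C2, the double bonds C2-C7 and C3-C6, and the methylene carbons C1 and C8, which link those double bonds through C7 and C3. Each molecule is an open-chain diene. In both reactions the new bond C2-C6 forms, joining the outer carbons of the diene, and C1-C8, the bond between the methylene carbons, breaks. C7-C1 and C8-C3 each rises to a double bond, and C2-C7 and C3-C6 each drops to a single bond. The one change sits on C6, an atom that gains a bond. In the carbamoyl member, C6 carries a carbamoyl group, attached through its carbonyl carbon, which also bears the amide nitrogen. In the acetamido member, C6 carries an acetamido group, attached through nitrogen, and that nitrogen bears the acetyl carbonyl. Each product is an open chain in which C2 and C6 are bonded neighbours. C2 holds the methyl group and a vinyl group made of C7 and C1; C6 holds the varied group and a vinyl group made of C3 and C8.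

A barrier means, for both members, the height above the reactant at its lowest located minimum; the kind of energy and the medium stay the same throughout: electronic energy, in the gas phase; no lower barrier is named where the two lie within 1.0 kcal/mol; the energies at both levels rest on the geometries optimised at B3LYP-D3(BJ)/def2-SVP.

At B3LYP/def2-SVP the barrier is 37.8 kcal/mol for the carbamoyl member and 39.3 kcal/mol for the acetamido member; the carbamoyl member's is the lower by 1.5 kcal/mol.

For the carbamoyl member the barrier at B3LYP-D3(BJ)/def2-SVP is 32.1 kcal/mol, for the acetamido member it is 35.5 kcal/mol: the carbamoyl member has the lower barrier, by 3.4 kcal/mol.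

With the change of level the carbamoyl member's barrier moves by -5.7 kcal/mol and the acetamido member's by -3.8 kcal/mol; with its sign, as the acetamido member's barrier less the carbamoyl member's, the gap reads +1.5 kcal/mol and then +3.4 kcal/mol: a move of 1.9 kcal/mol.

With 249 pairs of 192 reactions of this class counted, the same change of level moves a barrier by 2.7 kcal/mol in the median and a pair's gap by 0.5 kcal/mol, sizes without sign; eight of ten gaps move by 0.9 kcal/mol or less; the order that is called at B3LYP/def2-SVP, in 152 pairs, stands at B3LYP-D3(BJ)/def2-SVP in 130, is turned round in 1 and is too close to call in 21; this pair is among those counted.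

When a further pair of the class is taken up, carry the gap over from B3LYP/def2-SVP to B3LYP-D3(BJ)/def2-SVP unchanged and allow 0.9 kcal/mol, which covers eight cases of ten; a single barrier is another matter: its median move, 2.7 kcal/mol, is at least twice the gap's, 0.5 kcal/mol; the 0.9 kcal/mol comes from the spread of the gaps' moves and says nothing of the error of either level.

This pair's own move of the gap, 1.9 kcal/mol, lies beyond the 0.9 kcal/mol that covers eight cases of ten; and the order stands: the lower barrier is the carbamoyl member's at B3LYP/def2-SVP and at B3LYP-D3(BJ)/def2-SVP.

How often such an estimate holds was counted on some computed cases of the class; for further cases it may hold less often.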